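Start with what sits on the reacting atoms in `C[C:3](C)=[S+:9][O-:4].O=C/[CH:1]=[CH:8]/c1ccco1>>C[C:3]1(C)[S:9][O:4][C@@H:8](c2ccco2)[C@@H:1]1C=O`. In the sulfur partner, C3 carries two methyl groups and a double bond to S9, and S9 in turn holds O4. As drawn, S9 bears a formal positive charge and O4 a formal negative one. C3 has no hydrogen on it. In the other partner, C1 and C8 are the two ends of a trans double bond, and each holds one hydrogen. C1 carries the aldehyde group. C8 carries the furan ring, joined through the ring carbon beside the furan oxygen.

Now read the product. C3-C1 is a new bond and O4-C8 is a new bond, so the two partners are tied at both ends. Two bonds form and no bond breaks. In the same step, C3-S9 drops to a single bond and C1-C8 drops to a single bond. S9-O4 is drawn as a single bond on both sides of the arrow. The new ring runs C3, S9, O4, C8, C1 and back to C3: five atoms, with sulfur and oxygen next to each other. The aldehyde group stays on C1, the furan ring stays on C8, and both methyl groups stay on C3. In the product as drawn, C1 and C8 are stereocentres. The saddle point in the calculation is the exo form, with the aldehyde carbonyl group s-trans to the C1-C8 double bond, and at this saddle the reacting atoms form a ring of five atoms.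

No structure was relaxed in a solvent: each number there rests on single points at the gas-phase geometries and is set against the gas phase; energies are electronic, at B3LYP-D3(BJ)/def2-SVP, the barrier counted from the complex of the two partners; 0.5 kcal/mol or less counts as about the same. For this step the calculation gives a barrier of 20.8 kcal/mol in the gas phase. C3, with its two methyl groups, is the atom that ends up on C1, the carbon bearing the aldehyde group. Acetonitrile raises the barrier by 1.3 kcal/mol in the conductor-like model and raises it by 0.7 kcal/mol in SMD. O4 is the atom of the sulfur partner that ends up on C8, the carbon bearing the furan ring. Toluene raises the barrier by 0.7 kcal/mol in the conductor-like model and raises it by 0.3 kcal/mol in SMD: the second counts as about the same as in the gas phase. Acetonitrile leaves the barrier 0.6 kcal/mol above where toluene leaves it, both in the conductor-like model. The charges are IAO charges. The labelled atoms are C1, C3, C8, O4 and S9 as drawn: C3-C1 and O4-C8 form, while C3-S9 and C1-C8 each drop to a single bond. The labelled atoms bear 0.49 e less charge, whatever its sign, at the transition state than at the reactant end of the path. Take 100 steps computed alike whose labelled atoms bear over 0.10 e less charge, signs aside, at the transition state: acetonitrile in the conductor-like model lowers the barrier in 31 of them, leaves it about the same in 35 and raises it in 34; this step is among the 34 with the higher barrier; in SMD acetonitrile raises this step's barrier. Oxidised sulfur needs a larger basis than def2-SVP. On the same geometries the more reliable ωB97M-V/def2-TZVP gives this step a gas-phase barrier of 27.9 kcal/mol.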